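Notes to self on the ring opening of `O=CC1NC1O` to `O=CN/C=C\O`, with labels `N1[CH:9]([OH:7])[CH:6]1[CH:1]=[O:8]>>N([CH:9]=[O:7])/[CH:6]=[CH:1]\[OH:8]`.

Start from what is drawn. The reactant is a three-membered ring made of the nitrogen, C9 and C6. C9 carries the hydroxyl group, O7 with H7 on it. C6 carries the formyl group, C1 doubly bonded to O8. In the product the nitrogen is still joined to both carbons, but the ring is gone. C9-C6 breaks. O7-H7 breaks and O8-H7 forms, so the hydrogen moves from the hydroxyl oxygen to the formyl oxygen. C9-O7 rises to a double bond, C1-C6 rises to a double bond, and C1-O8 drops to a single bond. The reacting atoms H7, O7, C9, C6, C1 and O8 form a ring of six atoms at the transition state.

What would one expect without any numbers? The forecaster reasoned that stretching the ring carbon-carbon bond should put partial positive charge on C9, next to the lone pairs of nitrogen and oxygen. It reasoned that the matching negative charge on C6 should spread onto O8. That charge on O8 was expected to pull H7 over only afterwards. The forecaster therefore expected C9-C6 to change before O8-H7, with the path running in two stages through a single saddle point. The forecaster thought the opening of the small ring and this push-pull help should keep the barrier below that of an ordinary fragmentation of this type. The saddle point was expected to sit in the middle of the path, since the forecaster argued that the carbon-carbon bond would have to be largely broken before O8 could take the proton.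

Now the calculation, walking from the reactant end. Conventions before anything else: what follows is electronic energy at B3LYP-D3(BJ)/def2-SVP in the gas phase wherever nothing else is named, with each barrier counted from the minimum at the reactant end of the path. Also, the charges are IAO charges and the bond orders are of Wiberg's kind, in the IAO basis.

Three bonds are worth watching at each stop: the ring bond, the old bond to H7, and the new one. A stop just below the top of the climb: 51% into the stretch of the path in which the bonds change, the electronic energy at B3LYP-D3(BJ)/def2-SVP in the gas phase stands at 9.5 kcal/mol above the minimum at the reactant end of the path; O8-H7 is 1.38 Å long (bond order 0.28), O7-H7 is 1.08 Å long (0.58), C9-C6 is 1.84 Å long (0.52).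

Where is the top itself? In the calculation the transition state lies at 58% of the stretch of the path in which the bonds change. For its position, the blind forecast that the transition state would be central holds: judged by how far the bond changes have come, the transition state is central.

The climb comes out as a barrier in electronic energy above the minimum at the reactant end of the path at B3LYP-D3(BJ)/def2-SVP in the gas phase that comes to 10.1 kcal/mol. Single points on the same geometries yield a barrier in electronic energy above the minimum at the reactant end of the path at ωB97M-V/def2-TZVP//B3LYP-D3(BJ)/def2-SVP in the gas phase that comes to 13.7 kcal/mol. On the height: the blind forecast of 22.0 kcal/mol for the barrier in electronic energy above the minimum at the reactant end of the path at B3LYP-D3(BJ)/def2-SVP in the gas phase lies 11.9 kcal/mol over the calculated value.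

Next question: how do the ring bond and the new bond to H7 stand relative to each other? At the saddle point itself, at the transition state, O8-H7, O7-H7 and C9-C6 are about equally far along. The midpoints of change can be set side by side: C9-C6 is half changed at 59% of the stretch of the path in which the bonds change, and O8-H7 is half changed at 60% of that stretch. As to the sequence, the blind forecast that C9-C6 would change before O8-H7 along the path does not hold: along the path C9-C6 and O8-H7 change together. The forecast that the path would run in two stages does not hold: along the path the bonds change in one stage.

Last stop, near the product end, to see where H7 sits and what is left of the ring bond: 96% into the stretch of the path in which the bonds change, the electronic energy at B3LYP-D3(BJ)/def2-SVP in the gas phase stands at 1.3 kcal/mol below the minimum at the reactant end of the path; O8-H7 is 1.00 Å long (bond order 0.70), O7-H7 is 1.56 Å long (0.15), C9-C6 is 2.06 Å long (0.16).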